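The bonds to be made and broken can be read off the labels of `[H]/N=[CH:5]/[C:9](C)(C)[C:7](=[O:3])[NH2:6]>>C[C:9](C)=[C:7]=[O:3].[H]/N=[CH:5]/[NH2:6]`: N6-C5 forms, while C9-C5 and C7-N6 break. In this step, as in every member of its class, a carbon-nitrogen bond forms, a carbon-carbon bond breaks, a carbon-nitrogen bond breaks and a carbon-carbon single bond becomes a double bond; the members are steps that start from one molecule, all from two public data sets and recomputed here. In the steps of one class the same bonds change and the same ones share an atom; the members have at most 10 non-hydrogen atoms. The one starting molecule, `[H]/N=[CH:5]/[C:9](C)(C)[C:7]([NH2:6])=[O:3]`, is a primary amide. C7 is its carbonyl carbon, bearing O3, the amino nitrogen N6 with two hydrogens, and C9. C9 is a quaternary carbon: two methyl groups, C7 and C5 are its four neighbours, and it has no hydrogen. C5 is an imine carbon with one hydrogen, double-bonded to a nitrogen that carries no label and one hydrogen of its own. At the saddle point the reacting atoms C5, C9, C7 and N6 form a four-membered ring, and O3 lies outside that ring. Two molecules result. In `C[C:9](C)=[C:7]=[O:3]`, dimethylketene, C9-C7 rises to a double bond, and C7 now bears C9 and O3 alone. In `[H]/N=[CH:5]/[NH2:6]`, formamidine, the new bond is N6-C5: C5 now bears N6 in place of C9, as well as its imine nitrogen and hydrogen. In this class one molecule passes through the saddle point; its barriers here are measured from the minimum at the reactant end of the path, at B3LYP-D3(BJ)/def2-SVP, on that level's own geometries and harmonic frequencies, the gas ideal at 1 atm, 298.15 K. The Gibbs free energy of activation is the electronic barrier plus the changes in zero-point energy and thermal enthalpy, plus the entropy term, which is minus the temperature times the change in entropy. In free energy the barrier of this step reads 74.4 kcal/mol, in electronic energy 76.1 kcal/mol: they differ by the correction, -1.7 kcal/mol. The class is counted over 387 steps: their median correction is -1.9 kcal/mol, and four in five of them fall between -3.4 kcal/mol and -0.8 kcal/mol; the step told here lies inside that range. Taking 1.9 kcal/mol off the electronic barrier of each of these steps gave the one in free energy to within 1.5 kcal/mol in at least four cases in five: the margin to keep. What the median correction gives here, 74.2 kcal/mol, misses the computed 74.4 kcal/mol by 0.2 kcal/mol: inside the margin.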